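`CC(=O)C[C@:4]1([Br:6])[N:7]=[N:3]1`

What must happen to C4-N7 and C4-N3 in `CC(=O)C[C@:4]1([Br:6])[N:7]=[N:3]1>>CC(=O)C[C:4][Br:6].[N:7]#[N:3]`?

The step drawn here, read from left to right, is a loss of dinitrogen from a diazirine to a carbene.

What is the molecule on the left? Its three-membered ring holds one carbon and two nitrogens. C4 is the ring carbon, and N7 and N3 are the ring nitrogens, joined to each other by a double bond. Outside the ring, C4 bears Br6 and a methylene carbon, and that methylene carries an acetyl group.

What stands on the right? Two separate molecules. One is the carbene, in which C4 has two neighbours, Br6 and the methylene carbon. The other is dinitrogen, made of N7 and N3.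

Which bonds change? C4-N7 and C4-N3 both break. No pair of atoms unbonded on the left is joined on the right. N7-N3 rises to a triple bond.

The comparison is of electronic energies in the gas phase; one set of geometries, optimised at B3LYP-D3(BJ)/def2-SVP, serves both levels; reaction energies are differences between the separate, relaxed molecules of the two sides.

This step's reaction energy is 13.6 kcal/mol at B3LYP-D3(BJ)/def2-SVP and 5.7 kcal/mol at B3LYP-D3(BJ)/def2-TZVP; that is a shift of -7.9 kcal/mol.

For this class (107 counted steps), the same change of level shifts the reaction energy by -7.9 kcal/mol in the median, by -8.5 kcal/mol to -7.2 kcal/mol in eight of ten; this step, one of those counted, lies inside that span.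

On a further step of the class, take 7.9 kcal/mol off its reaction energy at B3LYP-D3(BJ)/def2-SVP to estimate the one at B3LYP-D3(BJ)/def2-TZVP, usually to within 0.7 kcal/mol, that span's farthest reach from its median; that margin is on the change of level alone.

Worked on this step, 13.6 kcal/mol less 7.9 kcal/mol makes 5.7 kcal/mol: the value at B3LYP-D3(BJ)/def2-TZVP, to the tenth.

How often such an estimate holds was counted on some computed cases of the class; for further cases it may hold less often.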